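`C[Si](C)(C)[C:3]([CH:1]=[CH2:2])=[CH2:8].N#C[C:4]#[CH:5]`

Which number is the barrier of this step, when one saddle point can be quoted in so many ways?

Begin with the ring in which the bonds change. At the transition state the reacting atoms form a ring of six: C2, C1, C3, C8, C4 and C5. They come from this reaction: `C[Si](C)(C)[C:3]([CH:1]=[CH2:2])=[CH2:8].N#C[C:4]#[CH:5]>>C[Si](C)(C)[C:3]1=[CH:1][CH2:2][CH:5]=[C:4](C#N)[CH2:8]1`. The step drawn here, read from left to right, is a Diels-Alder reaction with an alkyne as the dienophile.

Read the drawing slowly. The trimethylsilyl group stands on C3, and the cyano group stands on C4. C2-C5 forms and C8-C4 forms, and these two new bonds close the ring. C2-C1 drops to a single bond. C3-C8 drops to a single bond. C1-C3 rises to a double bond. C5-C4 is drawn triple on the left and double on the right.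

Now your question can be split into parts. How high does the saddle point stand? Does that height move when the kind of energy changes? Does it move when the zero of the count changes?

One convention comes first: energies are given in electronic energy at ωB97M-V/def2-TZVP//B3LYP-D3(BJ)/def2-SVP in the gas phase and a barrier is counted from the separated molecules, unless something else is named. For this step the calculation has a barrier of 17.7 kcal/mol in electronic energy above the separated molecules at ωB97M-V/def2-TZVP//B3LYP-D3(BJ)/def2-SVP in the gas phase.

Now go through the kinds of energy, one at a time. The next kind brings a barrier of 18.6 kcal/mol in electronic energy with zero-point energy above the separated molecules at ωB97M-V/def2-TZVP//B3LYP-D3(BJ)/def2-SVP in the gas phase. Enthalpy comes after that, with a barrier of 18.0 kcal/mol in enthalpy above the separated molecules at ωB97M-V/def2-TZVP//B3LYP-D3(BJ)/def2-SVP in the gas phase. Free energy in its plain harmonic form brings a barrier of 29.2 kcal/mol in free energy (harmonic, 1 atm) above the separated molecules at ωB97M-V/def2-TZVP//B3LYP-D3(BJ)/def2-SVP in the gas phase.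

The harmonic picture is one way of treating the soft vibrations, and there is another. The treatment of low modes after Grimme places the entropy of each vibration between that of a harmonic oscillator and that of a free rotor, closer to the rotor the softer the vibration, while zero-point energy and enthalpy stay harmonic. With that treatment the calculation arrives at a barrier of 30.1 kcal/mol in free energy (low modes after Grimme, 1 atm) above the separated molecules at ωB97M-V/def2-TZVP//B3LYP-D3(BJ)/def2-SVP in the gas phase.

The standard state is the last setting to change. Under the other standard state, the harmonic treatment brings a barrier of 27.3 kcal/mol in free energy (harmonic, 1 M) above the separated molecules at ωB97M-V/def2-TZVP//B3LYP-D3(BJ)/def2-SVP in the gas phase. The treatment of low modes under that same standard state brings a barrier of 28.2 kcal/mol in free energy (low modes after Grimme, 1 M) above the separated molecules at ωB97M-V/def2-TZVP//B3LYP-D3(BJ)/def2-SVP in the gas phase.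

Every number so far has the separated molecules as its zero. Two partners offer a second zero, the complex that they form. Counted from the complex of the two partners the barrier in electronic energy at B3LYP-D3(BJ)/def2-SVP in the gas phase is 3.8 kcal/mol higher than counted from the separated molecules. The depth of the complex is no sharp number here: in a double-zeta basis close partners borrow each other's basis functions, and that lowers both the complex and the transition state by a few kcal/mol against the separated molecules.

Now take that complex as the zero for the remaining barriers. Counted from it, the calculation has a barrier of 20.3 kcal/mol in electronic energy above the complex of the two partners at ωB97M-V/def2-TZVP//B3LYP-D3(BJ)/def2-SVP in the gas phase. The same zero carries a barrier of 22.4 kcal/mol in free energy (harmonic, 1 M) above the complex of the two partners at ωB97M-V/def2-TZVP//B3LYP-D3(BJ)/def2-SVP in the gas phase.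

Where does the step lead? It leads to the closed ring of `C[Si](C)(C)C1=CCC=C(C#N)C1`. The step has a reaction energy that comes to -67.5 kcal/mol in electronic energy between the minima at the two ends of the path at ωB97M-V/def2-TZVP//B3LYP-D3(BJ)/def2-SVP in the gas phase. The path has a reaction energy that comes to -66.3 kcal/mol in electronic energy between the minima at the two ends of the path at B3LYP-D3(BJ)/def2-SVP in the gas phase.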